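The bonds to be made and broken are named by the atom labels in this reaction: `C[C:4]1(C)[CH:3]=[C:9](c2ccncc2)[CH:8]=[CH:5][S:7]1>>C[C:4](C)=[CH:3]/[C:9](c1ccncc1)=[CH:8]\[CH:5]=[S:7]`. As drawn, from left to right, this step is a six-electron ring opening of a 2H-thiopyran, in which the bond from sulfur to the saturated ring carbon breaks, to an open-chain thiocarbonyl compound with a cis middle double bond. The one bond that breaks is S7-C4. The left-hand molecule is a six-membered ring of S7, C4, C3, C9, C8 and C5, with sulfur as its one heteroatom. C4 carries two methyl groups and has bonds to S7 and C3. C9 stands between C3 and C8 and carries a pyridine ring, attached through the ring carbon opposite the pyridine nitrogen. The double bonds of the ring are C3-C9 and C8-C5, and S7 has single bonds to C4 and C5. C3, C8 and C5 each carry one hydrogen. The right-hand molecule is an open chain in the atom sequence S7, C5, C8, C9, C3, C4. One end is the thiocarbonyl group, with S7 on C5, and the other end is C4 with its two methyl groups. S7-C5 rises to a double bond. C4-C3 rises to a double bond. C9-C8 rises to a double bond. C3-C9 drops to a single bond. C8-C5 drops to a single bond. A reaction energy is the difference between the reactant and the product, each at its lowest located minimum; only the level of the energy changes: the geometries are those of B3LYP-D3(BJ)/def2-SVP; the comparison is of electronic energies in the gas phase. From M06-2X/def2-TZVP to ωB97M-V/def2-TZVP this step's reaction energy goes from 20.4 kcal/mol to 21.8 kcal/mol: the reaction energy shifts by +1.4 kcal/mol. For this class (290 counted steps), the median shift is +1.4 kcal/mol and eight of ten fall between +0.8 kcal/mol and +1.7 kcal/mol; this step is among those counted and lies inside that span. As to a further step of the class, the estimate of the reaction energy at ωB97M-V/def2-TZVP is the value at M06-2X/def2-TZVP plus 1.4 kcal/mol, with a margin of 0.6 kcal/mol, that span's farthest reach from its median; what the margin covers is the shift's spread among the counted steps, not the error of either level. On this step 20.4 kcal/mol plus 1.4 kcal/mol gives 21.8 kcal/mol, which is the value computed at ωB97M-V/def2-TZVP to the tenth.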